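`C/[N+:9]([CH2-:4])=[CH:3]\[C:5](C)=O.C[C:8]#[C:1]c1ccoc1`

Start with the labels on C3, C4, C8 and C1 in the reaction of path 1, `C/[N+:9]([CH2-:4])=[CH:3]\[C:5](C)=O.C[C:8]#[C:1]c1ccoc1>>C[N:9]1[CH2:4][C:1](c2ccoc2)=[C:8](C)[C@H:3]1[C:5](C)=O`: C3-C8 forms, C4-C1 forms, C8-C1 drops to a double bond, and C3-N9 drops to a single bond. Now look at path 2, `C/[N+:9]([CH2-:4])=[CH:3]\[C:5](C)=O.C[C:8]#[C:1]c1ccoc1>>C[N:9]1[CH2:4][C:8](C)=[C:1](c2ccoc2)[C@H:3]1[C:5](C)=O`: here C3-C1 forms, C4-C8 forms, C1-C8 drops to a double bond, and C3-N9 drops to a single bond. No bond breaks in either drawing.

What do you have to work with? The partner `C/[N+:9]([CH2-:4])=[CH:3]\[C:5](C)=O` carries C3 and C4 on N9, with an acetyl group on C3 and a methylene end at C4. The alkyne `C[C:8]#[C:1]c1ccoc1` has a methyl group on C8 and a furan ring on C1. Both paths start from these same two molecules.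

Where, then, is the fork? It lies in which alkyne carbon meets C3: C8 on path 1, C1 on path 2. Walk round the new ring of path 1 and you pass N9, C4, C1, C8, C3 and come back to N9. On path 2 the walk goes N9, C4, C8, C1, C3. C1 keeps the furan ring and C8 keeps the methyl group throughout, so the furan ring stands next to C4 on path 1 and next to C3 on path 2. The products, `CC(=O)[C@@H]1C(C)=C(c2ccoc2)CN1C` and `CC(=O)[C@@H]1C(c2ccoc2)=C(C)CN1C`, each hold a new five-membered ring with one nitrogen in it.

That leaves you three open questions. How far along is each transition state? How high is each barrier? And what differs between the two transition states?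

Take the transition states. Both have the acetyl carbonyl group s-cis to the reacting C3-N9 double bond. One convention for what comes next: by bond order is meant the Wiberg bond order in the IAO basis, by charge the IAO charge, at B3LYP-D3(BJ)/def2-SVP. How far along are they? The transition state is early in both paths. And on path 1, which new bond has come further? At the transition state of path 1, C4-C1 and C3-C8 are about equally far along. Side by side, the two paths are about the same in the mean share of their change in bond order that the two forming bonds have made, the charge on C3 and the charge on C4, all at the transition state.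

Now the heights. Unless something else is named, barriers are counted from the separated molecules and given in electronic energy, in the gas phase, at ωB97M-V/def2-TZVP//B3LYP-D3(BJ)/def2-SVP. For the two rival paths, from path 1 to path 2 the barrier in electronic energy above the separated molecules at ωB97M-V/def2-TZVP//B3LYP-D3(BJ)/def2-SVP in the gas phase goes down by 1.4 kcal/mol, from 7.0 kcal/mol to 5.6 kcal/mol. Path 2 is favoured over path 1, of the paths computed.

Then what differs between the two transition states? One difference lies in how the two new bonds keep pace: the synchronicity at the transition state of path 1, 0.92, is larger than that at the transition state of path 2, 0.69. What of the alkyne carbons, C1 and C8, the atoms that carry the furan ring and the methyl group? The calculation has a charge of -0.05 e on C8 at the transition state of path 1 and a charge of -0.10 e on C1. The other path shows a charge of -0.08 e on C1 at the transition state of path 2 and a charge of -0.06 e on C8.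

And what of the far ends of the two paths? The reaction energy in electronic energy between the separate, relaxed molecules of the two sides at ωB97M-V/def2-TZVP//B3LYP-D3(BJ)/def2-SVP in the gas phase on path 1, -74.3 kcal/mol, and that on path 2, -74.7 kcal/mol, are about the same. Last, look at the barriers once more: the barrier in electronic energy above the separated molecules at B3LYP-D3(BJ)/def2-SVP in the gas phase on path 2, 1.5 kcal/mol, is lower than that on path 1, 4.3 kcal/mol.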